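In the diazo ketone `[N-:8]=[N+:9]=[CH:1][C:4](=O)[CH2:5]CCc1ccccc1`, the carbonyl carbon C4 bears the oxygen and stands between two carbons. One of them, C1, bears a hydrogen and the diazo group; the other, C5, is a methylene carbon at the head of a chain that ends in a phenyl ring. The reaction as drawn is `O=[C:4]([CH:1]=[N+:9]=[N-:8])[CH2:5]CCc1ccccc1>>[N:8]#[N:9].O=[C:4]=[CH:1][CH2:5]CCc1ccccc1`. As drawn, from left to right, this step is a Wolff rearrangement. In the diazo group, N9 carries the formal positive charge and the terminal N8 the formal negative charge. C5 is joined to C4 and has no bond to C1 in the reactant. One drawn bond forms and two break: C5-C1 forms, C5-C4 breaks and C1-N9 breaks. N9-N8 rises to a triple bond, in the dinitrogen molecule `N#N`. C4-C1 rises to a double bond. The other product is the ketene `O=[C:4]=[CH:1][CH2:5]CCc1ccccc1`, in which C4 bears the oxygen and C1 by two double bonds, and C1 now bears C5 and its hydrogen. The geometries come from B3LYP-D3(BJ)/def2-SVP; the barriers, electronic energies in the gas phase, count from the reactant at its lowest located minimum. -4.0 kcal/mol: by so much this step's barrier moves from M06-2X/def2-TZVP, 37.2 kcal/mol, to ωB97M-V/def2-TZVP, 33.2 kcal/mol. That move has a median of -4.0 kcal/mol in its class (107 steps computed alike) and runs from -4.3 kcal/mol to -3.7 kcal/mol in eight of ten: this step lies inside that span. Take the barrier at M06-2X/def2-TZVP of a next step computed alike and add the median of its class; the barrier at ωB97M-V/def2-TZVP should lie within 0.3 kcal/mol of that: in the class itself that held for eight of ten or more of the steps. With nothing added this step's barriers at M06-2X/def2-TZVP and at ωB97M-V/def2-TZVP lie 4.0 kcal/mol apart; adding the median gives 33.2 kcal/mol and leaves 0.0 kcal/mol: within the allowance. This step is one of the 107 steps counted.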